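Read as drawn, `C/[C:6](=[N:1]\c1ccccc1)[N-:5][N+:9]#[C:4]c1ccncc1>>C[c:6]1[n:1](-c2ccccc2)[c:4](-c2ccncc2)[n:9][n:5]1` places a methyl group on C6, a phenyl group on N1 and a pyridine ring, attached through the carbon opposite its ring nitrogen, on C4. The open chain runs from N1 through C6, N5 and N9 to C4, so its two ends are N1, with the phenyl group, and C4, with the pyridine ring. N5 bears a negative formal charge and N9 a positive one; N9 is triply bonded to C4, and C6 is doubly bonded to N1. The product as drawn carries neither formal charge, and it contains a five-membered ring of N1, C4, N9, N5 and C6. The bond that forms as drawn is C4-N1. As drawn, from left to right, this step is a ring closure of an N-imidoyl nitrile imine to a 4H-1,2,4-triazole.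

The saddle point of this step and the minima on both sides of it were optimised at B3LYP-D3(BJ)/def2-SVP in gas phase; single-point energies at B3LYP/def2-SVP and at M06-2X/def2-TZVP were then taken on those geometries. This discussion stays with that one saddle point, and which level is right is a question it leaves open. How high is the barrier to closing C4-N1 at the level of the optimisation? What do the two single-point levels give for the same saddle point, and by how much does each differ from the level of the optimisation? What reaction energy does each level give?

Unless something else is named, an energy here is an electronic energy at B3LYP-D3(BJ)/def2-SVP in the gas phase and a barrier is counted from the minimum at the reactant end of the path. For the closure of C4-N1, the level of the optimisation gives a barrier of 4.0 kcal/mol above the minimum at the reactant end of the path, in electronic energy at B3LYP-D3(BJ)/def2-SVP in the gas phase. The first of the single points yields a barrier of 6.3 kcal/mol above the minimum at the reactant end of the path, in electronic energy at B3LYP/def2-SVP//B3LYP-D3(BJ)/def2-SVP in the gas phase. The second single point comes to a barrier of 5.5 kcal/mol above the minimum at the reactant end of the path, in electronic energy at M06-2X/def2-TZVP//B3LYP-D3(BJ)/def2-SVP in the gas phase.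

Now the reaction energies, for the passage from `C/C(=N\c1ccccc1)[N-][N+]#Cc1ccncc1` to `Cc1nnc(-c2ccncc2)n1-c1ccccc1`. The level of the optimisation gives a reaction energy of -52.2 kcal/mol between the minima at the two ends of the path, in electronic energy at B3LYP-D3(BJ)/def2-SVP in the gas phase. The first single point yields a reaction energy of -47.5 kcal/mol between the minima at the two ends of the path, in electronic energy at B3LYP/def2-SVP//B3LYP-D3(BJ)/def2-SVP in the gas phase. The second single point comes to a reaction energy of -55.9 kcal/mol between the minima at the two ends of the path, in electronic energy at M06-2X/def2-TZVP//B3LYP-D3(BJ)/def2-SVP in the gas phase.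

The remaining question concerns the barrier alone, taken level by level in the same order. For the first single point, with B3LYP-D3(BJ)/def2-SVP as the reference, B3LYP/def2-SVP//B3LYP-D3(BJ)/def2-SVP gives a barrier, counted from the minimum at the reactant end of the path, that is 2.3 kcal/mol higher, in electronic energy in the gas phase. For the second single point, with B3LYP-D3(BJ)/def2-SVP as the reference, M06-2X/def2-TZVP//B3LYP-D3(BJ)/def2-SVP gives a barrier, counted from the minimum at the reactant end of the path, that is 1.5 kcal/mol higher, in electronic energy in the gas phase.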